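Let us put the whole step on the board: `COC(=O)[N:9]=[N+:5]=[N-:1].CC/[CH:8]=[CH:3]/C>>CC[C@H:8]1[N:1]=[N:5][N:9](C(=O)OC)[C@@H:3]1C`. Start with the azide. N9 carries the methoxycarbonyl group, with the carbonyl carbon bonded directly to that nitrogen. N5 is the central nitrogen, with the formal positive charge, and N1 is the terminal nitrogen, with the formal negative charge and no substituent at all. Now the alkene. C3 carries a methyl group, C8 carries an ethyl group, each of the two carbons bears one hydrogen, and the two alkyl groups are drawn trans across C3-C8.

The step drawn here, read from left to right, is a 1,3-dipolar cycloaddition of an azide to an alkene.

Reading the labels across the arrow, we see that two bonds form: N9-C3 joins the substituted nitrogen to the carbon with the methyl group, and N1-C8 joins the terminal nitrogen to the carbon with the ethyl group. C3-C8 drops to a single bond, and N9-N5 drops to a single bond as well. The product as drawn holds a five-membered ring made of C3, C8, N1, N5 and N9, and the methoxycarbonyl group stays on N9.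

We want two conventions on the board as we turn to the path. Unless something else is named, barriers are counted from the complex of the two partners and given in electronic energy, in the gas phase, at B3LYP-D3(BJ)/def2-SVP. Likewise, the bond orders are of Wiberg's kind, in the IAO basis and the charges are IAO charges.

Now we walk along the path from the reactant end, with our eyes on two pairs of atoms: N9 and C3, and N1 and C8. 2% into the stretch of the path in which the bonds change, the electronic energy at B3LYP-D3(BJ)/def2-SVP in the gas phase stands at 12.4 kcal/mol above the complex of the two partners; N9-C3 is 2.54 Å long (bond order 0.05), N1-C8 is 2.65 Å long (0.05).

Where does the transition state lie? The transition state lies at 41% of the stretch of the path in which the bonds change. How far have the bond changes come there? Judged by how far the bond changes have come at the transition state, 32% on average (under 40% early, over 60% late), the transition state is early; the per cent of the stretch says where it lies on the way, which is another measure. How high is the saddle point? The calculation gives a 19.3 kcal/mol barrier at B3LYP-D3(BJ)/def2-SVP in the gas phase, in electronic energy, above the complex of the two partners. Beside that stands a 23.9 kcal/mol barrier at ωB97M-V/def2-TZVP//B3LYP-D3(BJ)/def2-SVP in the gas phase, in electronic energy, above the complex of the two partners. The path runs in one stage.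

Now we look once more at N9-C3 and N1-C8. 97% into the stretch of the path in which the bonds change, the electronic energy at B3LYP-D3(BJ)/def2-SVP in the gas phase stands at 11.5 kcal/mol below the complex of the two partners; N9-C3 is 1.64 Å long (bond order 0.86), N1-C8 is 1.54 Å long (0.94). From the point at 97% of that stretch the energy has 14.0 kcal/mol yet to fall to the minimum at the product end of the path. For this step we have a -25.5 kcal/mol reaction energy at B3LYP-D3(BJ)/def2-SVP in the gas phase, in electronic energy, between the minima at the two ends of the path.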